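`O=c1o[cH:2][cH:7][cH:9][cH:1]1.N#Cc1ccc([CH:4]=[CH2:8])cc1>>N#Cc1ccc([C@@H:4]2[C@H:1]3C(=O)O[C@H:2]([CH:7]=[CH:9]3)[CH2:8]2)cc1`

`O=c1o[cH:2][cH:7][cH:9][cH:1]1.C1CC1[CH:4]=[CH2:8]>>O=C1O[C@@H:2]2[CH:7]=[CH:9][C@H:1]1[C@@H:4](C1CC1)[CH2:8]2`

The two reactions drawn here belong to one class: read from left to right, each is a Diels-Alder reaction of a 2-pyrone with an alkene.

What stays the same in both reactions is the pyrone, a six-membered ring of five carbons and one oxygen, with a carbonyl group at the carbon next to the ring oxygen. Going round the ring from that carbonyl carbon, the atoms run through the ring oxygen to C2, C7, C9 and C1, and C1 is bonded to the carbonyl carbon. The partner in each case is a monosubstituted alkene, with C4 as the substituted carbon and C8 as the methylene end. In the 4-cyanophenyl member and the cyclopropyl member alike, two bonds form, C1-C4 and C2-C8, and no bond is drawn as breaking. C4-C8 drops to a single bond, C1-C9 drops to a single bond and C7-C2 drops to a single bond, while C9-C7 rises to a double bond. The one group that is changed sits on C4, an atom of the new bond to C1: a benzene ring carrying a cyano group opposite its point of attachment in the 4-cyanophenyl member, a three-membered carbon ring joined through one of its carbons in the cyclopropyl member. Each product is a bridged bicyclic lactone. C1 and C2 are its bridgeheads, linked by three two-atom bridges: the ester unit of carbonyl carbon and ring oxygen, C9-C7 as a double bond, and C4-C8 as a single bond, with the changed group on C4.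

A barrier means, for both members, the height above the separated molecules; one set of geometries, from B3LYP-D3(BJ)/def2-SVP, serves both kinds of energy, and the harmonic frequencies come from there too; two barriers that lie 1.0 kcal/mol or less apart count as too close to call; all barriers here come from one level, B3LYP-D3(BJ)/def2-SVP, in the gas phase; a free energy here means 298.15 K and an ideal gas at 1 atm for every molecule; from two separated molecules a barrier in free energy also counts the free motion that is lost when the two move as one at the saddle point, which the electronic energy leaves out.

In electronic energy the calculation gives 13.6 kcal/mol for the 4-cyanophenyl member and 16.4 kcal/mol for the cyclopropyl member; the 4-cyanophenyl member's is the lower by 2.8 kcal/mol.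

For the 4-cyanophenyl member the barrier in free energy is 28.6 kcal/mol, for the cyclopropyl member it is 31.0 kcal/mol; between the two lies a gap of 2.4 kcal/mol, the 4-cyanophenyl member being the lower.

The change from electronic energy to free energy moves the 4-cyanophenyl member's barrier by +15.0 kcal/mol and the cyclopropyl member's by +14.6 kcal/mol; the gap between the two, counted as the cyclopropyl member's barrier less the 4-cyanophenyl member's, changes from +2.8 kcal/mol to +2.4 kcal/mol, by 0.4 kcal/mol.

Over 183 counted pairs, made of 132 reactions of this class, a single barrier moves by a median of 15.0 kcal/mol, the gap of a pair by a median of 0.4 kcal/mol, signs left aside; eight of ten gaps stay within 0.7 kcal/mol; of the 132 pairs whose gap is called in electronic energy, the order in free energy is the same in 119, the reverse in 1 and too close to call in 12; this pair is among those counted.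

For a further pair of this class, the gap in electronic energy stands for the gap in free energy, give or take 0.7 kcal/mol in eight cases of ten; a single barrier is another matter: its median move, 15.0 kcal/mol, is at least twice the gap's, 0.4 kcal/mol; the 0.7 kcal/mol comes from the spread of the gaps' moves and says nothing of the error of the harmonic treatment.

For this pair the gap's move is 0.4 kcal/mol: within the 0.7 kcal/mol that covers eight cases of ten; the pair's order holds: the 4-cyanophenyl member has the lower barrier in electronic energy and in free energy.

How often such an estimate holds was counted on some computed cases of the class; for further cases it may hold less often.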